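`[N-:6]=[N+:2]=[O:1].COC[CH:9]=[C:3](C)C>>COC[C@@H:9]1[O:1][N:2]=[N:6][C:3]1(C)C`

`[N-:6]=[N+:2]=[O:1].C[C:3](C)=[CH:9]C(=O)C(F)(F)F>>C[C:3]1(C)[N:6]=[N:2][O:1][C@H:9]1C(=O)C(F)(F)F`

Read from left to right, both reactions drawn here are of one class: each is a 1,3-dipolar cycloaddition of nitrous oxide to an alkene.

Nitrous oxide is the same partner in both reactions: a chain of three atoms, N6, N2 and O1, with N2 in the middle carrying the formal positive charge and N6 at the end carrying the formal negative charge. The alkene core stays the same too: C3 carries two methyl groups and is double-bonded to C9, and C9 carries one hydrogen. In both reactions the two ends of the chain add across that double bond: O1-C9 forms and N6-C3 forms. No bond breaks as drawn; C9-C3 drops to a single bond, and O1-N2 drops to a single bond. The one change is the group on C9, an atom that takes a new bond. In the methoxymethyl member, that group is a methylene joined to an ether oxygen that carries a methyl. In the trifluoroacetyl member, it is a carbonyl carbon joined to C9 that also carries the trifluoromethyl group. Each product is a ring of five atoms, C9, O1, N2, N6 and C3 in that order round the ring, with a double bond between N2 and N6, the two methyl groups on C3, and the member's group on C9.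

A barrier means, for both members, the height above the separated molecules; no structure is optimised anew in the solvent model: the geometries are the gas-phase ones; every barrier below is an electronic energy at B3LYP-D3(BJ)/def2-SVP; gaps of 1.0 kcal/mol or less are left uncalled. For the methoxymethyl member the barrier in the gas phase is 23.5 kcal/mol, for the trifluoroacetyl member it is 28.4 kcal/mol: the two lie 4.9 kcal/mol apart, and the methoxymethyl member has the lower barrier. The barriers in a conductor-like polarizable continuum model of acetonitrile are 23.9 kcal/mol for the methoxymethyl member and 29.6 kcal/mol for the trifluoroacetyl member, a gap of 5.7 kcal/mol with the methoxymethyl member as the lower. The barriers move by +0.4 kcal/mol for the methoxymethyl member and by +1.2 kcal/mol for the trifluoroacetyl member between the gas phase and the conductor-like model of acetonitrile; with its sign, as the trifluoroacetyl member's barrier less the methoxymethyl member's, the gap reads +4.9 kcal/mol and then +5.7 kcal/mol: a move of 0.8 kcal/mol. Over 214 counted pairs, made of 201 reactions of this class, the median size of a barrier's move is 0.4 kcal/mol, that of a gap's move 0.5 kcal/mol; 1.0 kcal/mol or less is the move of eight gaps in ten; 120 of the pairs have a gap that is called in the gas phase: in the conductor-like model of acetonitrile the order is kept in 108 of these, turned round in none and too close to call in 12; this pair is one of those counted. Turning to a further pair of the class, the gap in the conductor-like model of acetonitrile is usually found within 1.0 kcal/mol of the gap in the gas phase; a barrier by itself moves by 0.4 kcal/mol in the median, no further than a gap (0.5 kcal/mol); these numbers are on the change of medium alone, not on how true the continuum model is. With 0.8 kcal/mol, the move of this pair's gap lies within the allowance of 1.0 kcal/mol; and the order stands: the lower barrier is the methoxymethyl member's in the gas phase and in the conductor-like model of acetonitrile.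

How often such an estimate holds was counted on some computed cases of the class; for further cases it may hold less often.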